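Let us start with what stands on the board. The reactant is `C=COCC(=C)CC#N`, and with labels it reads `N#CC[C:8]([CH2:4][O:1][CH:9]=[CH2:3])=[CH2:5]`. O1 is an ether oxygen between two carbon arms. On one side it carries the vinyl group, C9 with its terminal methylene C3. On the other side it carries the methylene C4, which hangs on C8. C8 is doubly bonded to the terminal methylene C5, and it also bears the cyanomethyl group, which takes no part in the bond changes. The product is `C=C(CC#N)CCC=O`, an aldehyde with a new terminal alkene.

Reading the two drawings against each other, we get the list of changes. C3-C5 forms. O1-C4 breaks. C9-O1 rises to a double bond, and C4-C8 rises to a double bond. C3-C9 drops to a single bond, and C8-C5 drops to a single bond. At the transition state the reacting atoms form a ring of six atoms, in a chair shape.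

What would one expect from the drawings alone? The forecaster reasoned that the cyanomethyl group on C8 should have only a slight effect on the barrier of the unsubstituted parent. It thought that the carbon-oxygen bond would stretch before the new carbon-carbon bond closes, on the mistaken ground that the ether oxygen should stabilise the partial charge left on the allylic fragment; in fact the oxygen leaves with the vinyl group and stabilises the charge on that enolate-like fragment instead. The forecaster judged that the release of energy would pull the transition state toward the reactant side, but that the stretching needed at the carbon-oxygen bond should bring it back to a central position. It expected a single stage through one transition state, with no intermediate.

Now we walk the path, and we need our conventions: the level is B3LYP-D3(BJ)/def2-SVP in the gas phase and the energies are given in electronic energy, unless something else is named; a barrier is counted from the minimum at the reactant end of the path. For the bonds, bond orders are Wiberg bond orders in the IAO basis.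

We look at the two ends of the ring, the gap between C3 and C5 and the ether link O1-C4, at the start of the stretch: 1% into the stretch of the path in which the bonds change, the electronic energy at B3LYP-D3(BJ)/def2-SVP in the gas phase stands at 12.4 kcal/mol above the minimum at the reactant end of the path; C3-C5 is 2.70 Å long (bond order 0.04), O1-C4 is 1.47 Å long (0.89).

Where is the top? In the calculation, the transition state comes at 42% of the stretch of the path in which the bonds change. The height of the climb comes out as a barrier in electronic energy above the minimum at the reactant end of the path at B3LYP-D3(BJ)/def2-SVP in the gas phase that comes to 26.9 kcal/mol. On the same geometries the second level gives a barrier in electronic energy above the minimum at the reactant end of the path at ωB97M-V/def2-TZVP//B3LYP-D3(BJ)/def2-SVP in the gas phase that comes to 31.9 kcal/mol. As for the height, the blind forecast of 29.0 kcal/mol for the barrier in electronic energy above the minimum at the reactant end of the path at B3LYP-D3(BJ)/def2-SVP in the gas phase lies 2.1 kcal/mol over the calculated value. The blind forecast that the transition state would be central holds: judged by how far the bond changes have come, the transition state is central.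

What about the two sigma bonds at the top? There, at the transition state, O1-C4 is further along than C3-C5. Over the whole stretch, O1-C4 is half changed at 40% of the stretch of the path in which the bonds change, and C3-C5 is half changed at 54% of that stretch. Concerning the sequence, the blind forecast that O1-C4 would change before C3-C5 along the path has the numbers leaning in its favour: they put O1-C4 ahead, though not by enough on every measure for a firm call.

Next we keep our eyes on the same two distances at the product end: 97% into the stretch of the path in which the bonds change, the electronic energy at B3LYP-D3(BJ)/def2-SVP in the gas phase stands at 2.5 kcal/mol below the minimum at the reactant end of the path; C3-C5 is 1.66 Å long (bond order 0.91), O1-C4 is 2.38 Å long (0.05).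

On the shape of the profile, the blind forecast that the path would run in one stage holds: the path runs in one stage.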